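The bonds to be made and broken can be read from the drawn step, `CC(=O)[C:1]([CH-:6][N+:10]#[C:2]C)=[C:8](C)[CH3:5]>>CC(=O)/[C:1](=[CH:6]/[N:10]=[CH:2]/C)[C:8](C)=[CH2:5]`: H5-C2 forms and H5-C5 breaks. The step drawn here, read from left to right, is a [1,6] shift of hydrogen from a methyl group, cis to the dipole on the far carbon of the vinyl group, to the nitrile carbon of a C-vinyl nitrile ylide, giving a 2-azatriene.

In the reactant, C8 carries two methyl groups, and C5 is the carbon of one of them. C2 carries a methyl group of its own and is joined to N10 by a triple bond as drawn. N10 bears the positive formal charge and C6 the negative one. The path of atoms between the two ends of the shift runs from C5 through C8, C1, C6 and N10 to C2, six atoms in all. Along this chain the drawing asks for further changes in the same step: C5-C8 rises to a double bond, C1-C6 rises to a double bond, C2-N10 drops to a double bond and C8-C1 drops to a single bond. The product as drawn has no formal charges. The acetyl group on C1 and the remaining methyl group on C8 stay attached as they are.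

The saddle point of this shift and the minima on both sides were optimised at B3LYP-D3(BJ)/def2-SVP in the gas phase, and each further level here is a single point on those structures. How high is the barrier to moving H5 across this chain? What does a change of level do to that number, for this one saddle point? And what does it do to the energy of the whole step? Unless the sentence names something else, read every energy as electronic energy at B3LYP-D3(BJ)/def2-SVP in the gas phase and every barrier as measured from the reactant at its lowest located minimum.

Three further levels stand beside the level of the geometry. The one that shares its basis set comes first: from B3LYP-D3(BJ)/def2-SVP to B3LYP/def2-SVP//B3LYP-D3(BJ)/def2-SVP the barrier, counted from the reactant at its lowest located minimum, rises by 1.2 kcal/mol; both barriers are in electronic energy in the gas phase. Next is a level with a basis set of its own: from B3LYP-D3(BJ)/def2-SVP to B3LYP/6-31G(d)//B3LYP-D3(BJ)/def2-SVP the barrier, counted from the reactant at its lowest located minimum, rises by 1.9 kcal/mol (this shift includes the effect of dropping the dispersion correction); both barriers are in electronic energy in the gas phase. The third has a functional and a basis set of its own: from B3LYP-D3(BJ)/def2-SVP to ωB97X-D/6-311+G(d,p)//B3LYP-D3(BJ)/def2-SVP the barrier, counted from the reactant at its lowest located minimum, rises by 2.8 kcal/mol; both barriers are in electronic energy in the gas phase.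

Now the barriers themselves, in the same sequence. For the passage of H5 between its two carbons, the calculation starts from a barrier of 8.6 kcal/mol above the reactant at its lowest located minimum, in electronic energy at B3LYP-D3(BJ)/def2-SVP in the gas phase. Next stands a barrier of 9.8 kcal/mol above the reactant at its lowest located minimum, in electronic energy at B3LYP/def2-SVP//B3LYP-D3(BJ)/def2-SVP in the gas phase. Then comes a barrier of 10.5 kcal/mol above the reactant at its lowest located minimum, in electronic energy at B3LYP/6-31G(d)//B3LYP-D3(BJ)/def2-SVP in the gas phase. The series ends with a barrier of 11.4 kcal/mol above the reactant at its lowest located minimum, in electronic energy at ωB97X-D/6-311+G(d,p)//B3LYP-D3(BJ)/def2-SVP in the gas phase.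

The far end of the path is the product `[CH2:5]=[C:8](C)/[C:1](=[CH:6]\[N:10]=[CH:2]\C)C(C)=O`, in which C2 holds the former H5 beside its methyl group. How does it lie against the reactant `CC#[N+][CH-]C(C(C)=O)=C(C)C`? The series of four starts with a reaction energy of -23.2 kcal/mol between the reactant and the product, each at its lowest located minimum, in electronic energy at B3LYP-D3(BJ)/def2-SVP in the gas phase. Next stands a reaction energy of -22.2 kcal/mol between the reactant and the product, each at its lowest located minimum, in electronic energy at B3LYP/def2-SVP//B3LYP-D3(BJ)/def2-SVP in the gas phase. Then comes a reaction energy of -23.3 kcal/mol between the reactant and the product, each at its lowest located minimum, in electronic energy at B3LYP/6-31G(d)//B3LYP-D3(BJ)/def2-SVP in the gas phase. The series ends with a reaction energy of -27.5 kcal/mol between the reactant and the product, each at its lowest located minimum, in electronic energy at ωB97X-D/6-311+G(d,p)//B3LYP-D3(BJ)/def2-SVP in the gas phase.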